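I start with what is drawn. The first partner is `CC(C)(C)[S-:9]`. S9 carries the negative charge and sits on a carbon that bears three methyl groups. That is all there is around sulfur: one substituent and the charge.

The second partner is `COC[CH2:2][Br:1]`. C2 is a methylene carbon. It holds Br1 on one side and another methylene on the other, and that neighbour is bound to the oxygen of a methoxy group. C2 has two hydrogens, one carbon and one bromine on it. I note that the ether oxygen is one carbon removed from C2.

Now the products. In `COC[CH2:2][S:9]C(C)(C)C` sulfur is joined to C2, and bromine has gone off as `[Br-:1]`. The charge that was on S9 ends on Br1. I commit to the bookkeeping. S9-C2 forms. C2-Br1 breaks. Nothing else in either skeleton is redrawn: the carbon with its three methyl groups stays as it is, and the ether chain stays as it is.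

That leaves me with questions. Does the exchange at C2 pass through anything on the way, or is it a single passage? Where on that passage does the transition state lie? How long are the two bonds at C2 there? How high is the climb?

I need conventions before any number. For the bonds, the bond orders are of Wiberg's kind, in the IAO basis. For the energies, barriers are counted from the complex of the two partners; the geometries were optimised in that medium too; unless something else is named they are given in electronic energy, in a conductor-like polarizable continuum model of acetonitrile, at B3LYP-D3(BJ)/ma-def2-SVP (with p functions on hydrogen).

The question of passage I settle at once: the path runs in one stage.

Now I walk along it from the reactant end. I look at C2, with sulfur on one side and bromine on the other, and ask where each stands at the start of the stretch. In the calculation, 3% into the stretch of the path in which the bonds change, the electronic energy at B3LYP-D3(BJ)/ma-def2-SVP (with p functions on hydrogen) in a conductor-like polarizable continuum model of acetonitrile stands at 5.2 kcal/mol above the complex of the two partners; S9-C2 is 3.07 Å long (bond order 0.07), C2-Br1 is 2.07 Å long (0.87).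

I keep my eye on the same two distances and move on toward the top. What do the contact to sulfur and the bond to bromine look like when the energy peaks? First its place: the transition state lies at 35% of the stretch of the path in which the bonds change. At that spot, 35% into the stretch of the path in which the bonds change, the electronic energy at B3LYP-D3(BJ)/ma-def2-SVP (with p functions on hydrogen) in a conductor-like polarizable continuum model of acetonitrile stands at 9.7 kcal/mol above the complex of the two partners; S9-C2 is 2.75 Å long (bond order 0.33), C2-Br1 is 2.38 Å long (0.54).

How does this position rank on the scale of bond change? The computed verdict is that judged by how far the bond changes have come, the transition state is early.

Each bond also has its own midpoint on the path, and I note both as they come. For the sulfur side, S9-C2 is half changed at 49% of the stretch of the path in which the bonds change. For the bromine side, C2-Br1 is half changed at 40% of that stretch.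

Last, the height of the climb. The path's own top corresponds to a barrier in electronic energy above the complex of the two partners at B3LYP-D3(BJ)/ma-def2-SVP (with p functions on hydrogen) in a conductor-like polarizable continuum model of acetonitrile that comes to 9.7 kcal/mol. On the same geometries, a second method yields a barrier in electronic energy above the complex of the two partners at ωB97M-V/def2-TZVP//B3LYP-D3(BJ)/ma-def2-SVP (with p functions on hydrogen) in a conductor-like polarizable continuum model of acetonitrile that comes to 14.4 kcal/mol.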